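`O=c1o[cH:8][cH:2][cH:9][cH:1]1.Cc1ccc([CH:4]=[CH2:3])cc1>>Cc1ccc([C@H:4]2[C@@H:1]3C(=O)O[C@@H:8]([CH:2]=[CH:9]3)[CH2:3]2)cc1`

`O=c1o[cH:8][cH:2][cH:9][cH:1]1.Cl[CH:4]=[CH2:3]>>O=C1O[C@H:8]2[CH:2]=[CH:9][C@@H:1]1[C@H:4](Cl)[CH2:3]2`

Read from left to right, both reactions drawn here are of one class: each is a Diels-Alder reaction of a 2-pyrone with an alkene.

The pyrone is common to the 4-methylphenyl member and the chloro member: a six-membered ring of five carbons and one oxygen, with a carbonyl group on a carbon beside that oxygen. Starting from the carbonyl carbon, the ring runs through C1, C9, C2 and C8 back to the ring oxygen, and the drawing places its double bonds at C1-C9 and C2-C8. The alkene partner in each reaction has a methylene end, C3, and a substituted end, C4, joined by the double bond C4-C3.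

In both reactions two bonds form, C1-C4 and C8-C3, and none is drawn as breaking. C1-C9, C2-C8 and C4-C3 each drop to a single bond, and C9-C2 rises to a double bond.

The one group that differs stands directly on C4, an atom that takes up a new bond. In the 4-methylphenyl member it is a benzene ring carrying a methyl group at the position opposite its link to C4; in the chloro member it is a chlorine atom. C3 carries hydrogens alone in both.

Each product is a bridged lactone. C1 and C8 are its bridgeheads, linked by three bridges of two atoms each: the carbonyl carbon with the ring oxygen, C9 with C2, and C4 with C3. The varied group lies on the carbon of that last bridge that is bonded to C1.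

Which barrier is the lower is said only for gaps over 1.0 kcal/mol; the two barriers have the same kind of zero: the separated molecules; one set of geometries, from the gas phase, serves both media; every barrier below is an electronic energy at B3LYP-D3(BJ)/def2-SVP.

The 4-methylphenyl member's barrier stands at 13.3 kcal/mol and the chloro member's at 17.2 kcal/mol in the gas phase: the 4-methylphenyl member has the lower barrier, by 3.9 kcal/mol.

In a conductor-like polarizable continuum model of acetonitrile the barrier is 13.3 kcal/mol for the 4-methylphenyl member and 17.7 kcal/mol for the chloro member: the two lie 4.4 kcal/mol apart, and the 4-methylphenyl member has the lower barrier.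

The change from the gas phase to the conductor-like model of acetonitrile moves the 4-methylphenyl member's barrier by 0.0 kcal/mol and the chloro member's by +0.5 kcal/mol; the chloro member's barrier less the 4-methylphenyl member's makes a gap of +3.9 kcal/mol before the change and of +4.4 kcal/mol after, a move of 0.5 kcal/mol.

Among 183 counted pairs that 132 reactions of the class form, a barrier's move has a median size of 0.6 kcal/mol, a gap's move one of 0.6 kcal/mol, and eight of ten gaps move by no more than 1.2 kcal/mol; counted over the 132 pairs whose gap is called in the gas phase: the same order in the conductor-like model of acetonitrile in 114, the other order in none, too close to call in 18; this pair is among those counted.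

Should a further pair of this class come up, carry the gap over from the gas phase to the conductor-like model of acetonitrile unchanged and allow 1.2 kcal/mol, which covers eight cases of ten; a barrier's own median move, 0.6 kcal/mol, does not exceed a gap's 0.6 kcal/mol; none of these numbers says how accurate the continuum model is.

With 0.5 kcal/mol, the move of this pair's gap lies within the allowance of 1.2 kcal/mol; the order of the two holds, with the 4-methylphenyl member the lower in the gas phase as in the conductor-like model of acetonitrile.

How often such an estimate holds was counted on some computed cases of the class; for further cases it may hold less often.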